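`C[C:1]1=[CH:9][C@@H:6]2[C:11](=O)[O:3][C@H:10]1[CH:8]=[C:5]2c1ccc([N+](=O)[O-])cc1>>C[c:1]1[cH:9][cH:6][c:5](-c2ccc([N+](=O)[O-])cc2)[cH:8][cH:10]1.O=[C:11]=[O:3]`

`C[C:1]1=[CH:9][C@H:6]2[C:11](=O)[O:3][C@@H:10]1[CH:8]=[C:5]2C(F)(F)F>>C[c:1]1[cH:9][cH:6][c:5](C(F)(F)F)[cH:8][cH:10]1.O=[C:11]=[O:3]`

As drawn, from left to right, either reaction is a retro-Diels-Alder loss of carbon dioxide from the bicyclic adduct of a 2-pyrone and an alkyne.

The single change between the two structures is the group on C5. The 4-nitrophenyl member carries a benzene ring there, joined through one ring carbon, with a nitro group para to that link; the trifluoromethyl member carries a carbon with three fluorines. Everything else in the drawing is shared, so from here on I can take both reactions at once.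

Each reactant is a bridged lactone. Its bridgeheads are C6 and C10, each with one hydrogen, and three two-atom bridges span them. One bridge is C9 and C1, double-bonded to each other, with a methyl group on C1. Another is C5 and C8, also double-bonded. The third is the lactone bridge, C11 and O3, where C11 is the carbonyl carbon.

Two bonds break, C6-C11 and C10-O3, and none forms as drawn. O3-C11 rises to a double bond. The changed group sits on C5, an atom that neither gains nor loses a bond. C5 is next to C6, which loses C6-C11, and C8 stands between C5 and C10.

The products are carbon dioxide, made of the lactone bridge and its carbonyl oxygen, and a benzene ring built from C1, C9, C6, C5, C8 and C10. That ring has the methyl group on C1 and the changed group para to it on C5.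

One set of geometries, from B3LYP-D3(BJ)/def2-SVP, serves both kinds of energy, and the harmonic frequencies come from there too; two barriers that lie 1.0 kcal/mol or less apart count as too close to call; either member's barrier starts from the reactant at its lowest located minimum; the numbers compared are barriers at B3LYP-D3(BJ)/def2-SVP in the gas phase; a free energy here means 298.15 K and an ideal gas at 1 atm for every molecule.

In electronic energy, the 4-nitrophenyl member has a barrier of 14.1 kcal/mol and the trifluoromethyl member one of 16.1 kcal/mol: the two lie 2.0 kcal/mol apart, and the 4-nitrophenyl member has the lower barrier.

The barriers in free energy are 12.4 kcal/mol for the 4-nitrophenyl member and 13.9 kcal/mol for the trifluoromethyl member: the 4-nitrophenyl member has the lower barrier, by 1.5 kcal/mol.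

Between electronic energy and free energy the two barriers move by -1.7 kcal/mol (the 4-nitrophenyl member) and -2.2 kcal/mol (the trifluoromethyl member): the gap (the trifluoromethyl member's barrier less the 4-nitrophenyl member's) goes from +2.0 kcal/mol to +1.5 kcal/mol and so moves by 0.5 kcal/mol.

Across 329 counted pairs of 247 reactions in this class, a single barrier moves by a median of 1.9 kcal/mol, the gap of a pair by a median of 0.2 kcal/mol, signs left aside; eight of ten gaps stay within 0.4 kcal/mol; taken over the 129 pairs whose gap is called in electronic energy: the same order in free energy in 103, the other order in none, too close to call in 26; this pair is one of those counted.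

Turning to a further pair of the class, the gap in electronic energy carries over to free energy as it is, within 0.4 kcal/mol in eight cases of ten; the barriers themselves move at least twice as far: 1.9 kcal/mol in the median against 0.2 kcal/mol; these numbers are on the change of the kind of energy alone, not on how true the harmonic treatment is.

This pair's gap moves by 0.5 kcal/mol, beyond the allowance of 0.4 kcal/mol; and the order stands: the lower barrier is the 4-nitrophenyl member's in electronic energy and in free energy.

How often such an estimate holds was counted on some computed cases of the class; for further cases it may hold less often.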